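The groups at the reacting atoms can be read directly from the drawing: `[CH:4]#[N+:2][O-:8].C[C:3](C)=[CH:5]Cl>>C[C:3]1(C)[O:8][N:2]=[CH:4][C@H:5]1Cl`. As drawn, from left to right, this step is a 1,3-dipolar cycloaddition of a nitrile oxide to an alkene. In the nitrile oxide `[CH:4]#[N+:2][O-:8]`, C4 bears a hydrogen and is triply bonded to N2, which carries the formal positive charge, while O8 carries the formal negative charge. In the alkene `C[C:3](C)=[CH:5]Cl`, C3 bears two methyl groups, and C5, its doubly bonded partner, bears a chlorine and a hydrogen. The product `C[C:3]1(C)[O:8][N:2]=[CH:4][C@H:5]1Cl` is an uncharged five-membered ring containing one oxygen and one nitrogen. Two bonds form: C4-C5 joins the nitrile oxide carbon to the chlorine-bearing carbon, and O8-C3 joins the oxygen to the carbon with the two methyl groups. C5-C3 drops to a single bond, and C4-N2 is drawn as a double bond on the product side. C5 is drawn as a stereocentre in the ring. The geometries come from B3LYP-D3(BJ)/def2-SVP and stay the same at both levels; the energies are electronic, in the gas phase; a reaction energy is the difference between the separate, relaxed molecules of the two sides. This step's reaction energy is -45.9 kcal/mol at M06-2X/def2-TZVP and -49.4 kcal/mol at ωB97M-V/def2-TZVP: a shift of -3.5 kcal/mol. Within the class, over 1,539 counted steps, the same change of level shifts the reaction energy by -4.3 kcal/mol in the median, by -5.1 kcal/mol to -3.3 kcal/mol in eight of ten; this step is among those counted and lies inside that span. For a further step in this class, its reaction energy at M06-2X/def2-TZVP less 4.3 kcal/mol stands for the one at ωB97M-V/def2-TZVP, with a margin of 1.0 kcal/mol, that span's farthest reach from its median; such a margin covers the move from one level to the other and says nothing of the error left at the second. Applied to this step, the rule turns -45.9 kcal/mol into -50.2 kcal/mol (less 4.3 kcal/mol); the calculation at ωB97M-V/def2-TZVP has -49.4 kcal/mol; the difference, 0.8 kcal/mol, is inside the margin.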